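Every bond stays in place on both sides of this step, and one drawing serves for start and end: `[N:7]([C:2]([CH3:4])=[O:6])([c:3]1cc(Cl)c(c[cH:5]1)Cl)[CH2:1]C(=O)N1[C@H]([C@H](CCC1)c1ccccc1)CN1CCCC1`. You asked what moves in this molecule and what it costs. The moving part is C2-N7. What happens here is a turn around the carbon-nitrogen bond of an N-aryl amide. C2 carries O6 and the methyl C4, while N7 also holds the methylene C1 and the ring carbon C3 of the dichlorophenyl group. C1 leads to a second amide carbonyl, whose nitrogen sits in a piperidine ring bearing a phenyl group and a pyrrolidine arm. Both energies and geometries were taken from the neural network potential OrbMol v2.

The forecaster, given the drawing, the kind of step and a note on the starting form but no number, began at the axis: turning C2-N7 would break the donation of the nitrogen lone pair into the carbonyl. It reasoned that the dichlorophenyl ring and the methylene C1, whose neighbouring carbonyl withdraws inductively, each weakened the partial double bond a little, which put the barrier somewhat below that of a simple dialkyl amide in the gas phase. With nothing around the molecule, the polar planar amide also gained no extra stabilisation. At the start it placed the ring on C3 opposite O6, next to the methyl C4 and roughly perpendicular to the amide plane, the usual habit of tertiary anilides, which keeps the ring's pi cloud away from the lone pairs of O6. At the end it saw the ring facing O6 and the methylene C1 with its piperidine amide arm pressing against C4, and it judged the end uphill, partly offset by weak contacts between ring hydrogens, such as the one on C5, and O6. At the saddle it had the nitrogen pyramidalise and its lone pair leave conjugation, which took C2-N7 out to a single-bond value.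

Values are gas-phase electronic energy, counted from the starting form. The path runs through a saddle point 14.9 kcal/mol above the start. One starting conformer underlies the barrier. The step ends 1.9 kcal/mol above its start, leaving a barrier of 13.0 kcal/mol for the way back. On the barrier the forecaster gave 15.0 kcal/mol, which is 0.1 kcal/mol too high. On the end minus the start the forecaster gave 2.3 kcal/mol, which is 0.4 kcal/mol too high. OrbMol v2 imitates ωB97M-V/def2-TZVPD.

The side of O6 is held by C1 at the start and by C3 at the end. The torsion angle O6-C2-N7-C1 is about 10° at the start, 100° at the saddle point and about -175° at the end, and at the start the dihedral angle O6-C2-N7-C3 is about 180°, at the saddle point -88°, at the end about -5°. C2-N7 measures 1.45 Å at the saddle, against 1.38 Å at the start and 1.39 Å at the end. For the axis at the saddle point the guess, 1.45 Å, equals what was computed. The total of the bond angles around N7 goes from 359° at the start to about 360° in the transition structure and to 359° at the end. The forecaster's guess that the nitrogen would pyramidalise at the saddle did not hold: N7 is planar there. At the start C2-O6 is 1.22 Å, at the transition state 1.20 Å, at the end 1.21 Å, and at the saddle point C2-C4 is 1.50 Å; it is 1.51 Å at the start and 1.51 Å at the end. N7-C3 turns as well on the way: the tilt about N7-C3, counted from flat, reads about 10° at the saddle, against about 65° at the start and about 50° at the end. Just one of the two paths over the top was computed.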